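The problem as it is set: take the step `C[C:1]#[CH:4].[H]/N=[CH:3]/[CH2:7]C>>C[CH:1]=[CH2:4].C[CH:7]=[C:3]=N`, in which an imine hands two hydrogen atoms to propyne. How high is the barrier, and where does the transition state lie between the two sides? For the convention, the level is B3LYP-D3/TZVP in the gas phase and the energies are given in electronic energy, unless something else is named; a barrier is counted from the separate reactants, each as the data set optimised it on its own. The energies are the RGD1 data set's own, at B3LYP-D3/TZVP; the set assigned the saddle point to this reaction with a trained classifier and reports no path followed from it at a DFT level; bond orders and charges are ours, at B3LYP-D3(BJ)/def2-SVP on the data set's geometries.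

I begin with the structures. The acceptor is `[CH:4]#[C:1]C`, with a methyl group on C1 and a hydrogen on C4. The donor is `[H]/N=[CH:3]/[CH2:7]C`. Its imine carbon C3 carries H3, and the neighbouring carbon C7 carries H7 and a methyl group. The products are `C=CC` and `CC=C=N`.

Which bonds change? C3-H3 breaks and C7-H7 breaks. C1-H3 forms and C4-H7 forms. C1-C4 drops to a double bond, and C7-C3 rises to a double bond. I count the reacting atoms: C1, C4, H7, C7, C3, H3. That is a ring of six atoms at the transition state. I commit to that picture and go on.

How high should the barrier be? The forecaster reasoned that two strong bonds from carbon to hydrogen would have to be given up in one step. It reasoned that the methyl group on the alkyne should offer no help to the receiving carbons. The forecaster held that two neutral closed-shell partners would lack any charge separation or radical character that could ease the transfer. It also thought that bringing a linear alkyne into the six-membered ring should cost energy. From all this a high barrier was expected.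

The calculation gives a barrier of 53.2 kcal/mol in electronic energy at B3LYP-D3/TZVP in the gas phase (above the separate reactants, each as the data set optimised it on its own). On the height, the blind forecast of 49.0 kcal/mol for the barrier in electronic energy at B3LYP-D3/TZVP in the gas phase (above the separate reactants, each as the data set optimised it on its own) came out 4.2 kcal/mol too low.

What of the other side? The calculation gives a reaction energy of -9.2 kcal/mol in electronic energy at B3LYP-D3/TZVP in the gas phase (between the molecules of the two sides, each as the data set optimised it on its own). For the back reaction it gives a 62.4 kcal/mol reverse barrier in electronic energy at B3LYP-D3/TZVP in the gas phase (above the separate products, each as the data set optimised it on its own).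

Now the geometry around H7. The forecaster expected a transfer in which H7 would already be stretched away from C7 and close to C4. It guessed one length for each of the two bonds to H7.

The calculated saddle point shows C1-H3 at 1.35 Å and C4-H7 at 1.41 Å and C3-H3 at 1.38 Å and C7-H7 at 1.34 Å at the transition state. On the new bond to H7, the forecast of 1.42 Å for C4-H7 came out 0.01 Å too long, which counts as a hit. On the old bond to H7, the forecast of 1.38 Å for C7-H7 came out 0.04 Å too long, which counts as a hit.

How far has each bond come? I need bond orders for that: bond orders are Wiberg bond orders in the IAO basis and charges are IAO charges, at B3LYP-D3(BJ)/def2-SVP on the data set's geometries. For H3, C3-H3 has made 51% of its change in bond order at the transition state, and C1-H3 has made 50% of its change in bond order. I take the pair as the calculation has it: at the transition state, C3-H3 and C1-H3 are about equally far along. For H7, C7-H7 has made 45% of its change in bond order at the transition state, and C4-H7 has made 44% of its change in bond order. Again the pair: at the transition state, C7-H7 and C4-H7 are about equally far along.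

The two carbon-carbon bonds of the ring remain. The calculation gives a C7-C3 bond order of 1.26 at the transition state and a C1-C4 bond order of 2.27.

Where does the transition state lie, then? Over the whole ring, on average the four forming and breaking bonds stand at 48% of their change in bond order. On its position, the saddle point is central.

The answer: a barrier of 53.2 kcal/mol in electronic energy at B3LYP-D3/TZVP in the gas phase (above the separate reactants, each as the data set optimised it on its own); a central transition state.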